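A: Start at the reactant end of the path, with `Brc1ccc([C:3]#[N+:7][N-:9][C:4]2=[C:1]([CH3:10])CCC2)cc1`. C3 carries the bromophenyl ring and is triple-bonded to N7, which bears the formal positive charge. N7 is joined to N9, which bears the formal negative charge, and N9 sits on C4 of a five-membered ring. C4 is double-bonded to C1, the other three ring atoms are methylene carbons, and C1 carries a methyl group, C10, with H10 among its three hydrogens.

B: And the other side of the arrow?

A: There stands `Brc1ccc(/[CH:3]=[N:7]/[N:9]=[C:4]2/CCC[C:1]2=[CH2:10])cc1`. The formal charges are gone: C3 carries the former H10 and a double bond to N7, N9 is double-bonded to C4, and C10 is a methylene end on C1.

B: Which bonds change as drawn?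

A: H10-C3 forms and H10-C10 breaks. C10-C1 rises to a double bond, C4-N9 rises to a double bond, and C1-C4 drops to a single bond. N7-C3 goes from triple to double as drawn. The step drawn here, read from left to right, is a [1,6] shift of hydrogen from a methyl group, cis to the dipole on the far carbon of the vinyl group, to the nitrile carbon of an N-vinyl nitrile imine, giving an azine. This shift is one of two rival steps of this nitrile imine, and this calculation does not show it to beat the other, ring closure to a 4H-pyrazole.

B: What setting do the numbers belong to?

A: We work in the setting, unless another is named: electronic energy, B3LYP-D3(BJ)/def2-SVP, the gas phase, with a barrier measured from the minimum at the reactant end of the path. The charges are IAO charges and the bond orders are of Wiberg's kind, in the IAO basis.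

B: H10 is the atom to watch, with C10 on one side and C3 on the other. What do H10-C3 and H10-C10 look like at a point near the start of the stretch in which the bonds change?

A: At 6% of the stretch of the path in which the bonds change, the electronic energy at B3LYP-D3(BJ)/def2-SVP in the gas phase is 12.1 kcal/mol above the minimum at the reactant end of the path, with H10-C3 at 1.96 Å (bond order 0.06), H10-C10 at 1.11 Å (0.89).

B: Where does the transition state lie on that stretch?

A: The transition state is reached at 49% of the stretch of the path in which the bonds change.

B: How high does it stand?

A: In the calculation, the climb comes out as a 22.6 kcal/mol barrier in electronic energy above the minimum at the reactant end of the path at B3LYP-D3(BJ)/def2-SVP in the gas phase. Beside it stands a 23.4 kcal/mol barrier in electronic energy above the minimum at the reactant end of the path at ωB97M-V/def2-TZVP//B3LYP-D3(BJ)/def2-SVP in the gas phase.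

B: Is it early, central or late by the bond orders?

A: Early or late is judged here by the bond orders: on average the two forming and breaking bonds have come 48% of their way at the transition state (early under 40%, late over 60%), which makes it central; the place on the way, in per cent of the stretch, is a second measure.

B: And at a point beyond the transition state, where do H10-C3 and H10-C10 stand?

A: At 73% of the stretch of the path in which the bonds change, the electronic energy at B3LYP-D3(BJ)/def2-SVP in the gas phase is 13.1 kcal/mol above the minimum at the reactant end of the path, with H10-C3 at 1.12 Å (bond order 0.80), H10-C10 at 1.76 Å (0.11). The point at 73% of that stretch is not the path's end: its energy stands 37.2 kcal/mol above the minimum at the product end of the path. The calculation finds a reaction energy that comes to -24.1 kcal/mol in electronic energy between the minima at the two ends of the path at B3LYP-D3(BJ)/def2-SVP in the gas phase. B3LYP-D3(BJ)/def2-SVP puts this step's reaction energy too high: on the same geometries ωB97M-V/def2-TZVP gives -31.2 kcal/mol.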